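The (trimethylsilyl)methyl member: `C[Si](C)(C)C[n:8]1[n:5][c:6](C)[o:3][c:9]1=O>>C[Si](C)(C)C[N-:8][N+:5]#[C:6]C.O=[C:9]=[O:3]`

The trifluoromethyl member: `C[c:6]1[n:5][n:8](C(F)(F)F)[c:9](=O)[o:3]1>>C[C:6]#[N+:5][N-:8]C(F)(F)F.O=[C:9]=[O:3]`

The two reactions shown share their class: either one, taken from left to right as drawn, is a loss of carbon dioxide from a 1,3,4-oxadiazol-2(3H)-one to a nitrile imine.

One group separates the two structures: N8 of the (trimethylsilyl)methyl member carries a methylene carbon bonded to a silicon with three methyl groups, and N8 of the trifluoromethyl member carries a carbon with three fluorines. On the left-hand side of each reaction stands one molecule, a five-membered ring of O3, C6, N5, N8 and C9, with an exocyclic carbonyl oxygen on C9. On the right-hand side stand two molecules: carbon dioxide, made up of C9, O3 and that carbonyl oxygen, and an open chain running C6, N5, N8, with a positive formal charge on N5 and a negative one on N8. In both reactions two ring bonds are gone, C6-O3 and N8-C9, and no pair of atoms is newly joined. C6-N5, a double bond in the ring, is a triple bond on the right-hand side; C9-O3, a single bond in the ring, is a double bond in carbon dioxide. The changed group sits directly on N8, an atom whose bond to C9 breaks: on the left-hand side N8 is a ring atom bonded to N5 and C9, on the right-hand side the negatively charged chain end bonded to N5.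

For both members the reaction energy is taken between the separate, relaxed molecules of the two sides, right-hand side less left-hand side; two reaction energies within 1.0 kcal/mol of each other are too close to call; otherwise the more negative one is named as the lower; what is compared throughout is the reaction energy at B3LYP-D3(BJ)/def2-SVP in the gas phase; reactants and products keep the structures optimised at B3LYP-D3(BJ)/def2-SVP, where their harmonic frequencies are computed as well; the conditions behind a free energy are an ideal gas at 1 atm for each molecule, and 298.15 K; where one molecule becomes two, vibration is traded for the free motion of a further molecule, and the entropy so gained puts the reaction energy in free energy below the electronic one. The (trimethylsilyl)methyl member has a reaction energy of 50.4 kcal/mol in electronic energy, the trifluoromethyl member one of 35.8 kcal/mol; the two differ by 14.6 kcal/mol, with the trifluoromethyl member the lower. In free energy, 34.0 kcal/mol is computed as the reaction energy of the (trimethylsilyl)methyl member, 19.3 kcal/mol as that of the trifluoromethyl member: a difference of 14.7 kcal/mol, and the trifluoromethyl member lies lower. The difference, the trifluoromethyl member's reaction energy less the (trimethylsilyl)methyl member's, is what a formal exchange would cost or give: the trifluoromethyl member's reaction forwards together with the (trimethylsilyl)methyl member's backwards. As the kind of energy changes, the (trimethylsilyl)methyl member's reaction energy shifts by -16.4 kcal/mol, the trifluoromethyl member's by -16.5 kcal/mol: the difference goes from -14.6 kcal/mol to -14.7 kcal/mol, a change of 0.1 kcal/mol. Within the class (86 counted pairs from 41 reactions), the median shift of a reaction energy is 16.4 kcal/mol in size, the median change of a difference 0.3 kcal/mol; eight in ten differences change by 0.7 kcal/mol or less; a lower member can be named in electronic energy in 49 pairs: in free energy the same member is lower in 44, the other in none, and the call is too close in 5; this pair was itself counted. If the pair is a new one of this class, no correction is applied: the difference in electronic energy is taken over in free energy, and eight times out of ten that misses by 0.7 kcal/mol or less; in 44 of the 49 ranked pairs the lower member stays the same; the 0.3 kcal/mol of a difference compares with 16.4 kcal/mol for a reaction energy on its own: at least double; the counts compare one setting with the other and give no verdict on the harmonic treatment. In this pair the difference changes by 0.1 kcal/mol, within the rule's 0.7 kcal/mol; the trifluoromethyl member stays the lower member, in electronic energy and in free energy.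

How often such an estimate holds was counted on some computed cases of the class; for further cases it may hold less often.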